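`C[C:7](=O)[O:1]/[CH:4]=[N:6]/c1ccc(Cl)cc1`

Bonds to make and break, N6-C7 and O1-C7, in this step: `C[C:7](=O)[O:1]/[CH:4]=[N:6]/c1ccc(Cl)cc1>>C[C:7](=O)[N:6](c1ccc(Cl)cc1)[CH:4]=[O:1]`. The step drawn here, read from left to right, is a Mumm rearrangement.

Left side, one open-chain molecule: an acetyl group, with C7 as its carbonyl carbon, is bonded through O1 to C4, and C4 is joined to N6 by a double bond. N6 carries a para-chlorophenyl group. Right side, again one open-chain molecule, this time an imide: N6 holds the acetyl carbon C7, the aryl ring and C4, and C4 is now a formyl carbon with O1 as its carbonyl oxygen.

On the product side N6-C7 forms, and it is the one new bond. O1-C7 breaks, and it is the one bond lost. The double bond at C4 changes partner as well: C4-N6 drops to a single bond, and C4-O1 rises to a double bond. O1 and N6 both sit on C4, so the acetyl group passes between two atoms separated by C4 alone. Counting bonded neighbours, N6 goes from two to three and O1 from two to one, while C4 and C7 each keep their count. Neither side carries a formal charge.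

Throughout this class one molecule becomes another; the level is B3LYP-D3(BJ)/def2-SVP in the gas phase, for geometries and harmonic frequencies too; both reaction energies are differences between the reactant and the product, each at its lowest located minimum, product side less reactant side. This step's reaction energy: -13.3 kcal/mol in electronic energy, -12.9 kcal/mol with zero-point energy; the correction is +0.4 kcal/mol. Every vibration keeps some energy even at absolute zero, its zero-point energy; no molecule is gained or lost here, so the correction reflects stiffer or softer vibrations, not more or fewer of them. Whatever the class, over 14,077 computed steps in which one molecule becomes another, the largest with 26 non-hydrogen atoms, around a median of 0.0 kcal/mol, four in five of the corrections lie from -0.9 kcal/mol to +1.8 kcal/mol; where no class is known, nothing is added to the electronic reaction energy; keep a margin of 1.8 kcal/mol. Counting this class alone, 147 steps give a median correction of +0.9 kcal/mol, four in five between +0.4 kcal/mol and +1.1 kcal/mol; the step told here stands at the lower end of that range. With the class known, add 0.9 kcal/mol to a further step's electronic reaction energy to get the one with zero-point energy, with a margin of 0.5 kcal/mol (how far that range reaches from its median); it is the correction's spread that the margin measures: how accurate the reaction energy is at this level is another matter. Worked on this step, the rule by the count of molecules keeps -13.3 kcal/mol; computed: -12.9 kcal/mol; 0.4 kcal/mol apart, inside the count's margin of 1.8 kcal/mol. Worked with the class's median, -13.3 kcal/mol plus 0.9 kcal/mol comes to -12.4 kcal/mol, 0.5 kcal/mol from the computed -12.9 kcal/mol, inside the class's margin of 0.5 kcal/mol; on this step the rule by the count of molecules is the closer of the two.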